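Across this step every bond stays in place, every ring keeps its atoms, and the start and the end are the same drawing; the only thing that turns is one single bond between two rings. The first molecule is compound P, `c1c(=O)[nH]c2c(F)c(F)ccc2c1C[n:7]1[c:6](-[c:4]2[cH:1]nc[n:3]2[CH3:5])[n:2]c2ccccc12`, and the second is compound Q, `[cH:13]1[n:11]([c:15](cc1)[CH2:8]N(C)C)-[c:9]1[c:10]([CH3:16])cc(N/C(=C2\C(=O)Nc3cc(C(=O)OC)ccc32)c2ccccc2)c[n:12]1`. Each shows a turn about the bond between two aromatic rings, through the flat form. In compound P the axis C4-C6 is a carbon-carbon bond joining two five-membered rings: C6 sits between N7 and N2 in a ring fused to a benzene ring, and C4 sits between C1 and N3 in a ring with two nitrogens. In compound Q the axis N11-C9 runs from the nitrogen of a five-membered ring to a carbon of a six-membered ring; C13 and C15 flank N11, while C10 and N12 flank C9. Behind energies and coordinates stands OrbMol v2, which is a neural network potential. An answer starts at the atoms flanking each axis, where both molecules offer the same four kinds of neighbour. Next to the axis of compound P, N7 bears a methylene carbon, N2 is bare, N3 bears a methyl group and C1 bears a hydrogen. Of the four atoms beside the axis of compound Q, C15 bears a methylene carbon, C13 bears a hydrogen, C10 bears a methyl group and N12 is bare. The two molecules part in their pairings. In the flat form of compound P N3 lines up with N2, and C1 with N7. Going through the plane brings C15 of compound Q past N12 and C13 past C10. Now take each case in turn, beginning with the first. The measure is gas-phase electronic energy, from the starting form. The turn takes a climb of 1.6 kcal/mol to the saddle point for compound P. One starting conformer of each molecule was followed. End minus start of compound P comes to 0.5 kcal/mol, and the two count as level. The angle between the two ring planes of compound P reads 14° in the transition state, against about 30° in the form it leaves and about 45° in the form it reaches. On the edge where N3 of compound P faces N2, the closest contact at the saddle point is H5···N2 at 2.63 Å. The second case follows the same outline, and its route crosses a saddle point 10.4 kcal/mol above the start for compound Q. The far side then presents a return barrier of compound Q of 8.1 kcal/mol. Counted from the start, the final form of compound Q is 2.3 kcal/mol higher. In the form it leaves the twist of one ring against the other of compound Q is about 65°, at the saddle point 4°, in the form it reaches about 70°. At the saddle point the torsion C15-N11-C9-C10 of compound Q comes to 175°. N11-C9 of compound Q stays at 1.42 Å throughout. The potential approximates ωB97M-V in def2-TZVPD. Both edges of the passage carry a contact. At the saddle point, where C15 of compound Q meets N12, H8···N12 is down to 2.37 Å. At the transition state, where C13 of compound Q meets C10, H13···H16 is down to 1.98 Å. In the form it leaves the angle N11-C9-N12 of compound Q is 116°, at the transition state 114°, in the form it reaches 116°. One saddle point was located per molecule, and more may exist. Setting the two answers side by side completes the comparison. From compound P to compound Q the barrier goes up by 8.8 kcal/mol. Compound P carries a ring with two fluorine atoms on its far side, and compound Q carries a methyl ester on its far side. The molecules differ in more than the groups next to the axis.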